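`CC(=O)[N:2]=[S@@:1](C1OCCO1)[CH2:7][C:8](C)=[CH2:6]`

I read the groups before anything else. S1 carries three neighbours. One is N2, drawn double to S1, and N2 bears an acetyl group. Another is a ring carbon flanked by two oxygens. The third is C7, a methylene. C7 is joined to C8, and C8 bears a methyl group. C8 is drawn double to C6, a methylene end. So the chain runs N2, S1, C7, C8, C6.

Now I write the step out: `CC(=O)[N:2]=[S@@:1](C1OCCO1)[CH2:7][C:8](C)=[CH2:6]>>CC(=O)[N:2]([CH2:6][C:8](C)=[CH2:7])[S:1]C1OCCO1`.

The step drawn here, read from left to right, is a [2,3] rearrangement of an allyl sulfilimine to an N-allyl sulfenamide.

I commit to the bookkeeping. C6-N2 forms. C7-S1 breaks. C8-C7 rises to a double bond. C6-C8 drops to a single bond. S1-N2 also drops to a single bond.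

Before any number, I turn to a forecast made from these structures alone. The forecaster pictured an easy pericyclic process. The forecaster reasoned that the acetyl group on N2 would spread the charge on nitrogen and leave it a weaker nucleophile. That should slow the step somewhat. The forecaster argued that the step should run strongly downhill, with an ordinary carbon-nitrogen bond replacing a charge-separated sulfur-nitrogen bond. A strongly downhill step should reach its transition state early. The forecaster judged the sulfur-carbon bond to be weak beside the forming carbon-nitrogen bond, so C7-S1 should loosen ahead of C6-N2. The forecaster expected a single transition state on a path of one stage.

Now I go to the calculation. I fix my terms here: energies are given in electronic energy at B3LYP-D3(BJ)/def2-SVP in the gas phase and a barrier is counted from the minimum at the reactant end of the path, unless something else is named. One more term: bond orders are Wiberg bond orders in the IAO basis.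

I watch the atoms C6 and N2, and the atoms C7 and S1. Once 26% of the stretch of the path in which the bonds change lies behind, the electronic energy at B3LYP-D3(BJ)/def2-SVP in the gas phase has come to 9.9 kcal/mol above the minimum at the reactant end of the path; C6-N2 measures 2.53 Å (bond order 0.10), C7-S1 measures 2.04 Å (0.73).

Where does the transition state lie? The transition state lies at 46% of the stretch of the path in which the bonds change. The blind forecast that the transition state would be early holds: the two forming and breaking bonds have made 36% of their change in bond order at the transition state, on average: by that measure (under 40% early, over 60% late) it is early; where it lies on the way, in per cent of the stretch, is another measure.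

Do the two bonds change together or one after the other? The blind forecast that C7-S1 would change before C6-N2 along the path holds: along the path C7-S1 changes before C6-N2. I want the marks for each bond. C7-S1 is half changed at 48% of the stretch of the path in which the bonds change, and C6-N2 is half changed at 66% of that stretch.

Is there a single stage, then? The blind forecast that the path would run in one stage holds: the path runs in one stage.

How high is the climb? The calculation gives a barrier of 22.2 kcal/mol at ωB97M-V/def2-TZVP//B3LYP-D3(BJ)/def2-SVP in the gas phase, in electronic energy, above the minimum at the reactant end of the path. The path itself carries a barrier of 12.5 kcal/mol at B3LYP-D3(BJ)/def2-SVP in the gas phase, in electronic energy, above the minimum at the reactant end of the path. On the height, the blind forecast of 20.0 kcal/mol for the barrier in electronic energy above the minimum at the reactant end of the path at B3LYP-D3(BJ)/def2-SVP in the gas phase proved 7.5 kcal/mol too high.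

Then I return to C6-N2 and C7-S1 once more. Once 97% of the stretch of the path in which the bonds change lies behind, the electronic energy at B3LYP-D3(BJ)/def2-SVP in the gas phase has come to 13.5 kcal/mol below the minimum at the reactant end of the path; C6-N2 measures 1.58 Å (bond order 0.90), C7-S1 measures 2.78 Å (0.05).

From the point at 97% of that stretch the energy has 16.1 kcal/mol yet to fall to the minimum at the product end of the path. The step has a -29.6 kcal/mol reaction energy at B3LYP-D3(BJ)/def2-SVP in the gas phase, in electronic energy, between the minima at the two ends of the path. The def2-SVP basis is too small for the bonds of oxidised sulfur. With the geometries unchanged, a better level, ωB97M-V/def2-TZVP, gives this step a reaction energy of -24.0 kcal/mol.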